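The forecaster's first thought on `C1(=O)/C(=C\c2c(c(C(=O)N[C@@H](O)C[N:6](CC)CCC[CH2:5][Br:1])c(C)[nH]2)C)c2c(N1)ccc(F)c2>>O=C(N[C@@H](O)C[N+:6]1([CH2:5]CCC1)CC)c1c(c([nH]c1C)/C=C1\C(=O)Nc2ccc(F)cc12)C.[Br-:1]` was that a neutral molecule would become a separated cation and anion. What happens here is a ring closure in which an amine displaces bromide from its own chain. The reactant carries a four-carbon chain from N6 to C5, with Br1 on C5. N6-C5 forms and C5-Br1 breaks. The product carries a five-membered ring, and bromide stands apart as an anion.

What should this charge separation cost? The forecaster reasoned that nothing in the gas phase would ease the developing charges, so the step should be intrinsically costly.

What should help, and what should hinder? The forecaster judged that the five-membered closure would freeze only a few rotors. It thought the three alkyl substituents would make the amine electron-rich. The primary carbon C5 should be open to attack. The tether should keep nitrogen, carbon and bromine out of a straight line, and that should cost something. The branched substituent on nitrogen should hinder the attack a little. The neighbouring hydroxyl group and amide hydrogen should offer weak contacts to the departing bromide and lower the barrier noticeably. The large conjugated part of the molecule should give some help with the growing dipole. Charge separation would have to be weighed against these contacts and the favourable ring size to give one figure for the barrier.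

What should the two lengths be at the saddle point? The forecaster expected C5-Br1 to be substantially stretched because bromide should have to leave before charge separation paid off. N6-C5 should be fairly short for a transition state, though the ring constraint should keep it from becoming shorter.

What is the barrier? The origin of both geometries and energies is OrbMol v2, which is a neural network potential. The scale is gas-phase free energy (298 K and 1 atm, Grimme's treatment of low modes), from the starting minimum. The computation finds a 29.6 kcal/mol barrier; the blind guess of 22.0 kcal/mol for the barrier turned out 7.6 kcal/mol too low. The path started from a single starting conformer.

And the energy of the whole step? The products come with a reaction energy that comes to 1.3 kcal/mol from start to end of the path, with the products still together as an ion pair.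

What do the two bonds look like at the saddle point? Wiberg bond orders were computed with GFN2-xTB. The computed structure has an N6-C5 bond order of 0.34 in the transition structure and a C5-Br1 bond order of 0.53.

Now the bond to nitrogen. The computed geometry has N6-C5 at 1.53 Å at the path's product end. Next comes N6-C5 measuring 2.04 Å at the saddle; the guess of 2.05 Å for N6-C5 lay 0.01 Å too long.

Last, the bond to bromine. The computation returns C5-Br1 measuring 1.95 Å at the start of the path. Beside it stands C5-Br1 measuring 2.52 Å at the saddle, and the forecast of 2.60 Å for C5-Br1 lay 0.08 Å too long. The potential was fitted to ωB97M-V/def2-TZVPD. The reaction energy is uphill only because nothing solvates the ions in the gas phase: in a polar solvent such a ring closure runs downhill, to the ammonium salt.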